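`C[c:9]1[n:11][n:10][cH:5][n:3][n:4]1.C[C:8]#[C:7]Br`

One group differs between the two reactions. The bromo member has a bromine on C7 of the alkyne, and the ethyl member has an ethyl group on that same carbon. I write the bromo reaction down: `C[c:9]1[n:11][n:10][cH:5][n:3][n:4]1.C[C:8]#[C:7]Br>>C[C@:9]12[N:11]=[N:10][C@H:5]([N:3]=[N:4]1)[C:8](C)=[C:7]2Br`. Now the ethyl one: `C[c:9]1[n:11][n:10][cH:5][n:3][n:4]1.CC[C:7]#[C:8]C>>CC[C:7]1=[C:8](C)[C@H:5]2[N:10]=[N:11][C@:9]1(C)[N:4]=[N:3]2`.

I read the drawings. The ring is six-membered, and C9 and C5 stand opposite each other in it. C9 carries a methyl group and C5 a hydrogen. C8 carries a methyl group in both members. C9-C7 forms. C5-C8 forms. The ring bonds C9-N4, C9-N11, N3-C5 and N10-C5 drop to single bonds, while N4-N3 and N11-N10 rise to double bonds. C7 is a reacting atom, which puts the changed group directly on a carbon that receives a new bond. C8 is its neighbour.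

I have three questions. What does this swap do to the barrier? Which of the two new bonds responds to it? Where does each member end?

Before I touch an energy, I fix the frame: unless the sentence names something else, read every energy as electronic energy at ωB97M-V/def2-TZVP on geometries from B3LYP-D3(BJ)/def2-SVP in the gas phase and every barrier as measured from the separated molecules. For the swap on C7, from the ethyl member to the bromo member the barrier in electronic energy above the separated molecules at ωB97M-V/def2-TZVP//B3LYP-D3(BJ)/def2-SVP in the gas phase goes up by 1.2 kcal/mol, from 19.0 kcal/mol to 20.2 kcal/mol.

Now I go to the saddle points. I need one convention before I talk about bond progress: the bond orders are of Wiberg's kind, in the IAO basis, at B3LYP-D3(BJ)/def2-SVP. I place both members on the path: the transition state is early in both members.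

The changed group stands on C7. The bond to ask about now is C9-C7. Does anything separate the members there? The two members are about the same in the C9-C7 distance, the mean share of their change in bond order that the two forming bonds have made and the synchronicity, all at the transition state.

I stay with each member for a moment and compare its two forming bonds. In the bromo member, C5-C8 at the transition state of the bromo member, 2.18 Å, is shorter than C9-C7, 2.31 Å. In the ethyl member, C9-C7 at the transition state of the ethyl member, 2.29 Å, is longer than C5-C8, 2.14 Å.

Next I take C5-C8, the bond at the neighbouring carbon. Across the pair, C5-C8 at the transition state of the bromo member, 2.18 Å, is longer than that bond at the transition state of the ethyl member, 2.14 Å.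

Then I go to the products. Each is bicyclic, with C7-C8 as the double bond of a two-carbon bridge, and the bromine or the ethyl group is still on C7. At the end of the step, the reaction energy in electronic energy between the separate, relaxed molecules of the two sides at ωB97M-V/def2-TZVP//B3LYP-D3(BJ)/def2-SVP in the gas phase for the bromo member, -43.7 kcal/mol, is lower than that for the ethyl member, -37.4 kcal/mol.

I take one more look at the barrier: the barrier in electronic energy above the separated molecules at B3LYP-D3(BJ)/def2-SVP in the gas phase for the ethyl member, 15.0 kcal/mol, and that for the bromo member, 15.9 kcal/mol, are about the same.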